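Reading the drawing: a phenoxy group stands on a ring carbon, and that carbon is bonded to the ring nitrogen: `c1ccc(O[C@H:4]2[N:7]=[CH:5][CH2:8]2)cc1>>c1ccc(O/[CH:4]=[N:7]\[CH:5]=[CH2:8])cc1`. As drawn, from left to right, this step is a four-electron ring opening of a 1-azetine.

The reactant is a four-membered ring of three carbons and one nitrogen, and its one substituent is the phenoxy group. C4 carries that group through its oxygen, along with one hydrogen, and it is bonded to N7 and to C8. C4 is the one stereocentre of the molecule, drawn with a defined configuration. N7 is joined to C5 by the ring's double bond and bears no hydrogen and no substituent. C5 bears one hydrogen and is bonded to C8, the methylene of the ring, with its two hydrogens. The phenyl ring lies outside the reacting atoms: it hangs on the oxygen, and none of its bonds changes.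

Every bond of the four-membered ring changes in this step. C8-C4 breaks, and it is the one bond that does. No bond forms between atoms that were apart in the reactant. C8-C5 rises to a double bond, N7-C4 rises to a double bond, and C5-N7 drops to a single bond. The product `[CH2:8]=[CH:5]/[N:7]=[CH:4]\Oc1ccccc1` is an open chain with two new double bonds, one from C4 to N7 and one from C5 to C8. C4 now bears the phenoxy group and one hydrogen and is no longer a stereocentre, and C8 is a terminal methylene.

The geometries come from B3LYP-D3(BJ)/def2-SVP; the barriers, electronic energies in the gas phase, count from the reactant at its lowest located minimum. 40.9 kcal/mol at B3LYP/def2-SVP, 38.8 kcal/mol at B3LYP-D3(BJ)/def2-SVP: this step's barrier moves by -2.1 kcal/mol between the two. Of its class 328 steps are computed alike: for them that move has a median of -0.3 kcal/mol, and eight of ten lie between -1.3 kcal/mol and +0.3 kcal/mol: this step lies under the lower end of that span. A small median move, -0.3 kcal/mol: on a next step of this class computed alike allow for 1.0 kcal/mol around the barrier at B3LYP/def2-SVP with the median added: so near the sum came to the barrier at B3LYP-D3(BJ)/def2-SVP in eight of ten or more of these steps. For this step the sum is 40.6 kcal/mol and the barrier at B3LYP-D3(BJ)/def2-SVP 38.8 kcal/mol: 1.8 kcal/mol apart, outside the allowance.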